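I start with the bonds that have to change in `O=[C:2]1[CH2:1][C@@:7](c2cccc(Cl)c2)(C(F)(F)F)[O:5]1>>O=[C:2]=[O:5].FC(F)(F)[C:7](c1cccc(Cl)c1)=[CH2:1]`. C1-C2 breaks. C7-O5 breaks. C1-C7 rises to a double bond, and O5-C2 rises to a double bond. The step drawn here, read from left to right, is a loss of carbon dioxide from a beta-lactone ([2+2] cycloreversion to an alkene).

I read the drawn ring next. It has four atoms: C1, C2, O5 and C7. C7 carries the trifluoromethyl group and a chlorophenyl group. C2 carries the carbonyl oxygen. C1 is a methylene carbon. Carbon dioxide takes away C2 and O5, and the alkene keeps C1 and C7.

I fix the structures now. The saddle point and the minima on both sides were optimised at B3LYP-D3(BJ)/def2-SVP. Every other level I look at is a single point on those geometries. I have three questions. How high is the barrier at each level? What reaction energy comes with it? How far apart do the levels put the barrier?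

Before I count anything, what follows is electronic energy at B3LYP-D3(BJ)/def2-SVP in the gas phase wherever nothing else is named, with each barrier counted from the reactant at its lowest located minimum. I begin with the level of the geometries. The saddle point stands at a barrier of 38.5 kcal/mol in electronic energy above the reactant at its lowest located minimum at B3LYP-D3(BJ)/def2-SVP in the gas phase. For the two sides I write down a reaction energy in electronic energy between the separate, relaxed molecules of the two sides at B3LYP-D3(BJ)/def2-SVP in the gas phase that comes to -10.3 kcal/mol.

What does the dispersion term do to the barrier? At B3LYP-D3(BJ)/def2-SVP, in electronic energy, the D3(BJ) dispersion term moves the barrier, counted from the reactant at its lowest located minimum, by 1.0 kcal/mol, which counts as about the same.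

I leave that term out and go on. The step now shows a barrier of 39.5 kcal/mol in electronic energy above the reactant at its lowest located minimum at B3LYP/def2-SVP//B3LYP-D3(BJ)/def2-SVP in the gas phase. Beside it I note a reaction energy in electronic energy between the separate, relaxed molecules of the two sides at B3LYP/def2-SVP//B3LYP-D3(BJ)/def2-SVP in the gas phase that comes to -14.5 kcal/mol.

I change the basis set next, and the dispersion term stays out. The calculation puts the step at a barrier of 38.2 kcal/mol in electronic energy above the reactant at its lowest located minimum at B3LYP/6-31G(d)//B3LYP-D3(BJ)/def2-SVP in the gas phase. The two sides come with a reaction energy in electronic energy between the separate, relaxed molecules of the two sides at B3LYP/6-31G(d)//B3LYP-D3(BJ)/def2-SVP in the gas phase that comes to -13.3 kcal/mol. In electronic energy in the gas phase, the change from B3LYP-D3(BJ)/def2-SVP to B3LYP/6-31G(d)//B3LYP-D3(BJ)/def2-SVP moves the barrier, counted from the reactant at its lowest located minimum, by 0.3 kcal/mol, which counts as about the same.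

Now I turn to the next name on my list. What does it make of the same saddle point? I find a barrier of 48.3 kcal/mol in electronic energy above the reactant at its lowest located minimum at ωB97X-D/def2-SVP//B3LYP-D3(BJ)/def2-SVP in the gas phase. I pair that with a reaction energy in electronic energy between the separate, relaxed molecules of the two sides at ωB97X-D/def2-SVP//B3LYP-D3(BJ)/def2-SVP in the gas phase that comes to -5.8 kcal/mol. In electronic energy in the gas phase, the change from B3LYP-D3(BJ)/def2-SVP to ωB97X-D/def2-SVP//B3LYP-D3(BJ)/def2-SVP raises the barrier, counted from the reactant at its lowest located minimum, by 9.8 kcal/mol.

I keep that name and change the basis set. The climb comes out as a barrier of 45.3 kcal/mol in electronic energy above the reactant at its lowest located minimum at ωB97X-D/def2-TZVP//B3LYP-D3(BJ)/def2-SVP in the gas phase. For the two sides I take a reaction energy in electronic energy between the separate, relaxed molecules of the two sides at ωB97X-D/def2-TZVP//B3LYP-D3(BJ)/def2-SVP in the gas phase that comes to -11.4 kcal/mol. In electronic energy in the gas phase, the change from B3LYP-D3(BJ)/def2-SVP to ωB97X-D/def2-TZVP//B3LYP-D3(BJ)/def2-SVP raises the barrier, counted from the reactant at its lowest located minimum, by 6.8 kcal/mol.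

One level remains. How high is the barrier there? I read a barrier of 46.5 kcal/mol in electronic energy above the reactant at its lowest located minimum at ωB97M-V/def2-TZVP//B3LYP-D3(BJ)/def2-SVP in the gas phase. The two sides stand at a reaction energy in electronic energy between the separate, relaxed molecules of the two sides at ωB97M-V/def2-TZVP//B3LYP-D3(BJ)/def2-SVP in the gas phase that comes to -9.2 kcal/mol. In electronic energy in the gas phase, the change from B3LYP-D3(BJ)/def2-SVP to ωB97M-V/def2-TZVP//B3LYP-D3(BJ)/def2-SVP raises the barrier, counted from the reactant at its lowest located minimum, by 8.0 kcal/mol.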